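Notes to self, bonds that change in `C[Si](C)(C)C[C:6]1=[CH:1][C:5](=O)[C@H:7]1Cl>>C[Si](C)(C)C/[C:6]([CH:1]=[C:5]=O)=[CH:7]/Cl`: C5-C7, C5-C1, C6-C7 and C1-C6. One bond breaks and none forms between atoms that were unbonded. The reactant is a cyclobutenone, a four-membered carbon ring with the ketone at C5 and the ring double bond between C6 and C1. C6 carries the trimethylsilylmethyl group, C1 carries one hydrogen, and C7 carries a chlorine and one hydrogen. C7 is bonded to both C5 and C6 and is drawn as a defined stereocentre.

Start with the cut. C5-C7 breaks, the ring is gone, and an open chain remains: C7, C6, C1, C5, then the oxygen. The double bonds then have to be redrawn along that chain. C6-C7 rises to a double bond. C1-C6 drops to a single bond. C5-C1 rises to a double bond. C5 now has double bonds to C1 and to the oxygen: it is the central carbon of a ketene unit, and that unit hangs on C6 through C1. In the reactant the neighbours of C5 are C1, C7 and the oxygen; in the product they are C1 and the oxygen.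

The double bond C6-C7 of the product has the chlorine on C7 and the trimethylsilylmethyl group on C6, drawn trans to each other, and the stereocentre at C7 is gone. No atom migrates: C1 and C7 each keep their one hydrogen, and the silicon and its methyl groups stay out of the changing bonds. Reactant and product are neutral isomers.

No structure was relaxed in a solvent: each number there rests on single points at the gas-phase geometries and is set against the gas phase; energies are electronic, at B3LYP-D3(BJ)/def2-SVP, the barrier counted from the minimum at the reactant end of the path; 0.5 kcal/mol or less counts as about the same. The calculation finds a barrier of 33.0 kcal/mol in the gas phase. In the conductor-like model acetonitrile raises the barrier by 1.7 kcal/mol and toluene raises it by 1.0 kcal/mol. In SMD acetonitrile raises the barrier by 2.0 kcal/mol and toluene raises it by 1.3 kcal/mol. The conductor-like model and SMD lie within 0.5 kcal/mol of each other in the barrier, for each solvent. The charges are IAO charges. The labelled atoms are C1, C5, C6 and C7, the carbons of the ring as drawn, and at them C5-C7 breaks, C5-C1 rises to a double bond, C6-C7 rises to a double bond and C1-C6 drops to a single bond. The labelled atoms bear 0.24 e more charge, whatever its sign, at the transition state than at the reactant end of the path. Take 100 steps computed alike whose labelled atoms bear over 0.10 e more charge, signs aside, at the transition state: acetonitrile in the conductor-like model lowers the barrier in 64 of them, leaves it about the same in 20 and raises it in 16; this step is among the 16 with the higher barrier; in SMD acetonitrile raises this step's barrier.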